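Start with the drawing, and with what sits on its reacting atoms: `[NH:1]=[CH2:3].CC(C)[CH:4]([OH:7])[CH2:6]C>>C[CH2:6][CH2:3][NH2:1].CC(C)[CH:4]=[O:7]`. Its class: steps of two public data sets, computed anew, in which bonds between the same elements form, break and change their order in the same pattern.

On the left you have two molecules, and neither carries a formal charge or a ring. One, `[CH2:3]=[NH:1]`, is methanimine: C3 is a methylene carbon with two hydrogens, N1 carries one hydrogen, and a double bond joins the two. The other, `C[CH2:6][CH:4]([OH:7])C(C)C`, is a secondary alcohol. What sits on its carbinol carbon C4? One hydrogen, the hydroxyl oxygen O7, an isopropyl group and an ethyl group, whose methylene carbon is C6. C6 bears a methyl group and two hydrogens, and O7 bears H7. Which atoms take part, then? Six of them: N1 and C3 from the imine, and C4, C6, O7 and H7 from the alcohol. The isopropyl group and the methyl group of the ethyl stay as drawn on both sides, bystanders to every change of bond.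

Now the bonds. C4-C6 breaks and C3-C6 forms, which hands the ethyl group from the carbinol carbon to the imine carbon. O7-H7 breaks and N1-H7 forms, which hands the hydroxyl hydrogen to the imine nitrogen. C4-O7 rises to a double bond, and C3-N1 drops to a single bond. At the saddle point these reacting atoms form a ring of six atoms. What do you have on the right? C3 now bears an ethyl group and N1 two hydrogens, in the primary amine `CCCN`. C4 now bears a doubly bonded O7 and keeps its isopropyl group and its hydrogen, in the aldehyde `CC(C)C=O`.

Gas phase, electronic energies, barriers from the separated molecules; the geometries come from B3LYP-D3(BJ)/def2-SVP. This step's barrier reads 58.2 kcal/mol at B3LYP/def2-SVP and 51.9 kcal/mol at B3LYP-D3(BJ)/def2-SVP, a move by -6.3 kcal/mol. Of its class 130 steps are computed alike: for them that move has a median of -6.7 kcal/mol, and eight of ten lie between -8.1 kcal/mol and -5.5 kcal/mol: this step lies inside that span. What to allow for on a next step of this class computed alike: 1.4 kcal/mol around the barrier at B3LYP/def2-SVP with the class's median added, as in eight of ten or more of these steps. For this step too the sum came within the allowance: 51.5 kcal/mol, 0.4 kcal/mol from its barrier at B3LYP-D3(BJ)/def2-SVP; without the median added the miss is 6.3 kcal/mol; this step is one of the 130 steps counted.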